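Around the reacting atoms of `[CH3:3][OH:6].C[C@@H](c1ccccc1Cl)[CH:8]=[O:1]>>[CH2:3]=[O:6].C[C@@H](c1ccccc1Cl)[CH2:8][OH:1]`, the structures as drawn show plain substitution on one side and a branched carbon on the other. C3 carries three hydrogens beside O6, and O6 carries H6. C8 is a carbonyl carbon bound to O1, to one hydrogen and to a carbon that bears a methyl group and a chlorophenyl ring, with the chlorine ortho to that branch point.

The step drawn here, read from left to right, is an uncatalysed transfer of two hydrogens from an alcohol to a carbonyl group.

H3 moves from C3 to C8, and H6 moves from O6 to O1. H3-C3 and O6-H6 break; H3-C8 and H6-O1 form. C3-O6 rises to a double bond, and C8-O1 drops to a single bond. The carbon bearing the methyl group and the ring takes no part in these changes.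

The forecaster pictured a single cyclic transition state carrying both hydrogens. The forecaster judged this transfer intrinsically demanding because the two carbons would have to come close while the moving proton stayed in registry. The forecaster reasoned that turning `CO` into `C=O` would cost more than reducing the carbonyl group at C8 would return. It expected the methyl and chlorophenyl groups to add to that cost. The forecaster concluded that the step would be uphill and that this would push the barrier up.

One saddle point can be quoted as several numbers, all correct, and the convention has to come first. For what follows, unless something else is named, an energy here is an electronic energy at ωB97M-V/def2-TZVP on geometries from B3LYP-D3(BJ)/def2-SVP in the gas phase, and a barrier is counted from the separated molecules. On that footing the calculation arrives at a barrier in electronic energy above the separated molecules at ωB97M-V/def2-TZVP//B3LYP-D3(BJ)/def2-SVP in the gas phase that comes to 29.8 kcal/mol. The blind forecast of 37.0 kcal/mol for the barrier in electronic energy above the separated molecules at ωB97M-V/def2-TZVP//B3LYP-D3(BJ)/def2-SVP in the gas phase came out 7.2 kcal/mol too high.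

The partners also form a complex, and that minimum offers a second place to start the count. Counted from it, the saddle point stands at a barrier in electronic energy above the complex of the two partners at ωB97M-V/def2-TZVP//B3LYP-D3(BJ)/def2-SVP in the gas phase that comes to 35.6 kcal/mol. Counted from the complex of the two partners the barrier in electronic energy at B3LYP-D3(BJ)/def2-SVP in the gas phase is 9.6 kcal/mol higher than counted from the separated molecules. Keep basis-set superposition in mind: with a double-zeta basis, partners that sit close use each other's basis functions, so the complex and the saddle point both come out a few kcal/mol too low relative to the separated molecules.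

The level of theory is the next thing varied, with the geometries left as they are. On the geometries optimised at B3LYP-D3(BJ)/def2-SVP, the saddle point's and those of the minima on both sides, the barrier in electronic energy above the separated molecules in the gas phase comes to 20.4 kcal/mol at B3LYP-D3(BJ)/def2-SVP, 28.7 kcal/mol at M06-2X/6-311+G(d,p), 18.5 kcal/mol at PBE0-D3(BJ)/def2-SVP and 29.8 kcal/mol at ωB97M-V/def2-TZVP. Set against the level that supplied those geometries, two of these numbers appear as shifts. In electronic energy in the gas phase, the change from B3LYP-D3(BJ)/def2-SVP to M06-2X/6-311+G(d,p)//B3LYP-D3(BJ)/def2-SVP raises the barrier, counted from the separated molecules, by 8.3 kcal/mol. In electronic energy in the gas phase, the change from B3LYP-D3(BJ)/def2-SVP to PBE0-D3(BJ)/def2-SVP//B3LYP-D3(BJ)/def2-SVP lowers the barrier, counted from the separated molecules, by 1.9 kcal/mol.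

Where the step leads is the last question. The step has a reaction energy in electronic energy between the minima at the two ends of the path at ωB97M-V/def2-TZVP//B3LYP-D3(BJ)/def2-SVP in the gas phase that comes to 2.0 kcal/mol. The same two minima show a reaction energy in electronic energy between the minima at the two ends of the path at B3LYP-D3(BJ)/def2-SVP in the gas phase that comes to 1.9 kcal/mol. The two sides also carry a reaction energy in electronic energy between the separate, relaxed molecules of the two sides at ωB97M-V/def2-TZVP//B3LYP-D3(BJ)/def2-SVP in the gas phase that comes to 4.1 kcal/mol. The blind forecast of 9.0 kcal/mol for the reaction energy in electronic energy between the separate, relaxed molecules of the two sides at ωB97M-V/def2-TZVP//B3LYP-D3(BJ)/def2-SVP in the gas phase came out 4.9 kcal/mol too high.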